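A thought comes at once on seeing `C=[C:2]([O:3][CH:5]=O)[C:1](=C)C>>C=[C:1](C)[CH:5]=O.C=[C:2]=[O:3]`: one molecule comes apart into two. The forecaster thought of a single concerted fragmentation of four centres.

What do the structures show? C2 carries a methylene end, the ester oxygen O3 and C1. O3 carries the formyl carbon C5. C1 carries a methylene end and a methyl group. On the right stand an aldehyde, in which C5 is now joined to C1, and a ketene, in which C2 and O3 stay bonded. So C1-C5 forms, C2-C1 breaks, C5-O3 breaks, and C2-O3 rises to a double bond. The reacting atoms C1, C2, O3 and C5 form a ring of four atoms at the transition state.

What barrier should such a step have? The forecaster argued that a cyclic array of only four atoms would give poor orbital overlap. It judged that the groups on C1 and C2 would change little. The forecaster reasoned that the cost of breaking one carbon-carbon bond and one carbon-oxygen bond would remain. It pictured both bonds largely broken at the top of the climb, with the new bond only partly made. The barrier should pay for all of that.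

Where should the saddle point sit on the path? The forecaster argued that the fragmentation would cost energy overall and that the forming bond would still be long. It concluded that the transition state would be central.

How far should the two breaking bonds stretch? The forecaster expected C2-C1 to stretch past its normal length. It reasoned that carbon-carbon cleavage would be the slowest change to develop in the loop. The forecaster expected C5-O3 to stretch somewhat less than C2-C1. It reasoned that the oxygen lone pairs would already feed the forming ketene and that the bond would loosen readily.

How high is the climb in the calculation? Energies are given in electronic energy at M06-2X/def2-TZVP//B3LYP-D3(BJ)/def2-SVP in the gas phase, unless something else is named, and a barrier is counted from the minimum at the reactant end of the path. For this step, the barrier in electronic energy above the minimum at the reactant end of the path in the gas phase, always with the saddle point and the minima on both sides as optimised at B3LYP-D3(BJ)/def2-SVP, comes to 76.2 kcal/mol at B3LYP-D3(BJ)/def2-SVP, 80.5 kcal/mol at ωB97M-V/def2-TZVP and 83.2 kcal/mol at M06-2X/def2-TZVP. The blind forecast of 58.0 kcal/mol for the barrier in electronic energy above the minimum at the reactant end of the path at M06-2X/def2-TZVP//B3LYP-D3(BJ)/def2-SVP in the gas phase came out 25.2 kcal/mol too low. The same path carries a reaction energy of 19.8 kcal/mol in electronic energy between the minima at the two ends of the path at M06-2X/def2-TZVP//B3LYP-D3(BJ)/def2-SVP in the gas phase.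

How far has each bond come at the saddle point? The charges are IAO charges and the bond orders are of Wiberg's kind, in the IAO basis, at B3LYP-D3(BJ)/def2-SVP. The optimised structure has a C1-C5 bond order of 0.55 at the transition state, a C2-C1 bond order of 0.79 and a C5-O3 bond order of 0.40. The ring also holds a C2-O3 bond order of 1.35. Set side by side, the bond order of C5-O3 at the transition state, 0.40, is smaller than that of C2-C1, 0.79. Counted as progress, C1-C5 stands at 53% of its change in bond order at the transition state, and C2-C1 stands at 26% of its change in bond order. C5-O3 stands at 62% of its change in bond order. The three forming and breaking bonds have made 47% of their change in bond order on average. As for the place of the transition state on the path, the blind forecast that the transition state would be central holds: this is a central transition state.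

In what sequence do the bonds move? Along the path the bonds change in one stage. Of the two bonds at C5, along the path C5-O3 and C1-C5 change together. For the carbon-carbon bond that breaks, along the path C1-C5 changes before C2-C1, and along the path C5-O3 changes before C2-C1. At the saddle point itself, at the transition state, C1-C5 is further along than C2-C1, and at the transition state, C2-C1 is less advanced than C5-O3.

What motion carries the atoms across? The saddle point has a single imaginary frequency of 657i cm-1. Within that motion, C1-C5 makes up 51% of the stretching of the three forming and breaking bonds in the imaginary mode, while C5-O3 makes up 41% of the stretching of the three forming and breaking bonds in the imaginary mode. The remaining stretching sits in one bond: C2-C1 makes up 8% of the stretching of the three forming and breaking bonds in the imaginary mode.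

What happens to the charges on the way up? The oxygen opens with O3 with a charge of -0.31 e at the reactant end of the path and arrives at O3 with a charge of -0.45 e at the transition state. Its partner in the ketene fragment shows C2 with a charge of 0.19 e at the reactant end of the path and then C2 with a charge of 0.29 e at the transition state. The formyl carbon shows C5 with a charge of 0.40 e at the reactant end of the path and then C5 with a charge of 0.33 e at the transition state. The remaining ring atom shows C1 with a charge of 0.01 e at the reactant end of the path and then C1 with a charge of -0.06 e at the transition state.

What do the bonds measure? The new bond appears with C1-C5 measuring 1.82 Å, and the closing stretch of the path brings C1-C5 measuring 1.49 Å at the product end of the path. For the carbon-carbon bond that breaks, the path opens with C2-C1 measuring 1.47 Å at the reactant end of the path and reaches C2-C1 measuring 1.58 Å at the transition state. The forecast of 2.12 Å for C2-C1 came out 0.54 Å too long. Beside the new bond, C2-C1 at the transition state, 1.58 Å, is shorter than C1-C5, 1.82 Å. On the carbon-oxygen side, the path opens with C5-O3 measuring 1.36 Å at the reactant end of the path and reaches C5-O3 measuring 1.86 Å at the transition state. The forecast of 1.92 Å for C5-O3 came out 0.06 Å too long, which counts as a hit. But the guess that C5-O3 would stretch less than C2-C1 did not hold.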